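In `O=[N+]([O-])/[CH:9]=[CH:6]/[CH:4]=[CH2:5]` the nitro group sits on C9, at one end of the chain C9, C6, C4, C5, and the other end, C5, is a bare methylene end. In `Fc1ccc(C[CH:3]=[O:7])cc1` the carbonyl carbon C3 carries a benzyl group with fluorine on its ring, and O7 is the carbonyl oxygen. The product drawn is `O=[N+]([O-])[C@@H:9]1[CH:6]=[CH:4][CH2:5][O:7][C@@H:3]1Cc1ccc(F)cc1`.

As drawn, from left to right, this step is a hetero-Diels-Alder reaction of a diene with a heterodienophile.

C9-C3 and C5-O7 are the new bonds. C3-O7, C9-C6 and C4-C5 each drop to a single bond, and C6-C4 rises to a double bond. The drawn product ring holds six atoms: C9, C6, C4, C5, O7 and C3.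

From the structures, a carbonyl partner should be harder to engage than an alkene because its bond is strong and the aldehyde is unactivated. The forecaster reasoned that the nitro group would help by lowering the empty orbital of the diene. The forecaster reasoned that trading two pi bonds for two sigma bonds should release energy. It expected the strong new carbon-oxygen bond to favour the product and the strong carbonyl pi bond to offset part of that gain.

For the numbers, what follows is electronic energy at ωB97M-V/def2-TZVP on geometries from B3LYP-D3(BJ)/def2-SVP in the gas phase, with each barrier counted from the separated molecules, wherever nothing else is named. The transition state is endo, and its reacting atoms form a ring of six atoms. The calculation gives this saddle point a barrier of 20.7 kcal/mol at ωB97M-V/def2-TZVP//B3LYP-D3(BJ)/def2-SVP in the gas phase, in electronic energy, above the separated molecules. The blind forecast of 27.0 kcal/mol for the barrier in electronic energy above the separated molecules at ωB97M-V/def2-TZVP//B3LYP-D3(BJ)/def2-SVP in the gas phase turned out 6.3 kcal/mol too high.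

That figure is one of several for the same saddle point. Zero-point energy is the vibrational energy that a molecule retains even in its lowest vibrational state. Including it yields a barrier of 23.1 kcal/mol at ωB97M-V/def2-TZVP//B3LYP-D3(BJ)/def2-SVP in the gas phase, in electronic energy with zero-point energy, above the separated molecules. The next kind of energy brings a barrier of 22.0 kcal/mol at ωB97M-V/def2-TZVP//B3LYP-D3(BJ)/def2-SVP in the gas phase, in enthalpy, above the separated molecules. Free energy then brings a barrier of 38.0 kcal/mol at ωB97M-V/def2-TZVP//B3LYP-D3(BJ)/def2-SVP in the gas phase, in free energy (harmonic, 1 atm), above the separated molecules. A separate treatment of the low modes yields a barrier of 38.4 kcal/mol at ωB97M-V/def2-TZVP//B3LYP-D3(BJ)/def2-SVP in the gas phase, in free energy (low modes after Grimme, 1 atm), above the separated molecules. The other standard state yields a barrier of 36.1 kcal/mol at ωB97M-V/def2-TZVP//B3LYP-D3(BJ)/def2-SVP in the gas phase, in free energy (harmonic, 1 M), above the separated molecules, and with both choices the step has a barrier of 36.5 kcal/mol at ωB97M-V/def2-TZVP//B3LYP-D3(BJ)/def2-SVP in the gas phase, in free energy (low modes after Grimme, 1 M), above the separated molecules.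

The count can also start from the complex that the two partners form. From that minimum the saddle point has a barrier of 29.1 kcal/mol at ωB97M-V/def2-TZVP//B3LYP-D3(BJ)/def2-SVP in the gas phase, in electronic energy, above the complex of the two partners. The same start yields a barrier of 32.9 kcal/mol at ωB97M-V/def2-TZVP//B3LYP-D3(BJ)/def2-SVP in the gas phase, in free energy (harmonic, 1 atm), above the complex of the two partners.

How far apart do the two zeros lie? Counted from the complex of the two partners the barrier in electronic energy at B3LYP-D3(BJ)/def2-SVP in the gas phase is 11.6 kcal/mol higher than counted from the separated molecules. One caution: in a basis of this size each partner borrows the other's basis functions once the two are close, which lowers the complex and the transition state by a few kcal/mol against the separated molecules (basis-set superposition).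

Where does the step lead? The step shows a -12.9 kcal/mol reaction energy at B3LYP-D3(BJ)/def2-SVP in the gas phase, in electronic energy, between the minima at the two ends of the path. It also shows a -15.6 kcal/mol reaction energy at ωB97M-V/def2-TZVP//B3LYP-D3(BJ)/def2-SVP in the gas phase, in electronic energy, between the minima at the two ends of the path. It further has a -27.5 kcal/mol reaction energy at ωB97M-V/def2-TZVP//B3LYP-D3(BJ)/def2-SVP in the gas phase, in electronic energy, between the separate, relaxed molecules of the two sides. As for the overall energy change, the blind forecast of -16.0 kcal/mol for the reaction energy in electronic energy between the separate, relaxed molecules of the two sides at ωB97M-V/def2-TZVP//B3LYP-D3(BJ)/def2-SVP in the gas phase turned out 11.5 kcal/mol too high.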